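`CO[C@@H:3]1[C:9](=O)[CH:5]=[C:1]1OC(F)(F)F`

In the four-membered ring of the reactant, C3 bears a methoxy group and a hydrogen, C1 bears a trifluoromethoxy group, C5 bears a hydrogen, and C9 is the carbonyl carbon; the reaction as drawn is `CO[C@@H:3]1[C:9](=O)[CH:5]=[C:1]1OC(F)(F)F>>CO/[CH:3]=[C:1](\OC(F)(F)F)[CH:5]=[C:9]=O`. The step drawn here, read from left to right, is an electrocyclic ring opening of a cyclobutenone to a vinylketene. The reactant `CO[C@@H:3]1[C:9](=O)[CH:5]=[C:1]1OC(F)(F)F` has its carbon-carbon double bond between C5 and C1, and C3 is its one stereocentre. C9-C3 breaks, which opens the ring between the carbonyl carbon and the carbon that bears the methoxy group. C1-C3 rises to a double bond, C5-C1 drops to a single bond, and C9-C5 rises to a double bond. The product `CO/[CH:3]=[C:1](/[CH:5]=[C:9]=O)OC(F)(F)F` is an open chain of four carbons in the sequence C3, C1, C5, C9. C9 is doubly bonded to both C5 and its oxygen, and this unit forms the ketene end of the chain. C3 is no longer a stereocentre; it is now an alkene carbon. The C1-C3 double bond is drawn with the methoxy group on the same side as the trifluoromethoxy group and opposite the chain that ends in the ketene. One level serves throughout, B3LYP-D3(BJ)/def2-SVP, and the energies are electronic; nothing was optimised in a solvent model: the gas-phase geometries are kept, and the energy in such a model is computed on them as they are; a barrier is counted from the reactant at its lowest located minimum. In the gas phase this step's barrier is 19.3 kcal/mol; in a conductor-like polarizable continuum model of toluene it is 20.1 kcal/mol; that makes a shift of +0.8 kcal/mol. In the class as counted, 919 steps, the same change of medium shifts the barrier by +0.8 kcal/mol in the median, and by +0.3 kcal/mol to +1.1 kcal/mol in eight of ten; this step is one of the counted; it lies within that span. For a further step that belongs to this class, to get the barrier in the conductor-like model of toluene, add 0.8 kcal/mol to the one in the gas phase; the margin on that is 0.5 kcal/mol, the span's greatest distance from the median; the margin is as wide as the shift scatters in the class and says nothing of a model's accuracy; at 0.5 kcal/mol the margin is over half of the median's 0.8 kcal/mol: the rule says which way the barrier shifts rather than how far. Put to this step, the rule gives 19.3 kcal/mol plus 0.8 kcal/mol, or 20.1 kcal/mol: to the tenth the barrier computed in the conductor-like model of toluene; had nothing been added, 0.8 kcal/mol would lie between the two.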